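`Clc1ccccc1-[n:1]1[n:2][cH:9][n:7][n:5]1>>Clc1ccccc1[N-:1][N+:2]#[CH:9].[N:7]#[N:5]`

`c1cncc(-[n:1]2[n:2][cH:9][n:7][n:5]2)c1>>c1cncc([N-:1][N+:2]#[CH:9])c1.[N:7]#[N:5]`

The pair shown is made of two reactions of a single class: from left to right as drawn, a loss of dinitrogen from a 2-substituted tetrazole to a nitrile imine each time.

The single change between the two structures is the group on N1: a chlorine-bearing benzene ring in the 2-chlorophenyl member, a pyridine ring in the 3-pyridyl member. On the left-hand side of each reaction stands one molecule, a tetrazole with a five-membered ring of four nitrogens and one carbon. Its ring atoms run N1, N2, C9, N7, N5, and N5 is bonded back to N1. On the right-hand side stand two molecules: a nitrile imine, with the open chain N1, N2, C9, and dinitrogen, made of N5 and N7. In both members C9-N7 breaks and N1-N5 breaks. The right-hand side has a triple bond at C9-N2 and a triple bond at N5-N7, with a formal negative charge on N1 and a formal positive charge on N2. The changed group sits on N1, itself an atom whose bonds change, on both sides of each reaction. In the 2-chlorophenyl member the chlorine stands on the ring carbon next to the carbon bonded to N1. In the 3-pyridyl member the ring nitrogen has one carbon between it and the carbon bonded to N1.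

The structures of reactants and products were optimised once, at B3LYP-D3(BJ)/def2-SVP, and both levels use them; neither the kind of energy nor the medium changes: each number is an electronic reaction energy in the gas phase; lower means further towards the negative; at 1.0 kcal/mol or less apart, two reaction energies are too close to call; either member's reaction energy is a difference between the separate, relaxed molecules of the two sides: right-hand side less left-hand side.

The 2-chlorophenyl member's reaction energy at B3LYP-D3(BJ)/def2-SVP amounts to 17.5 kcal/mol, the 3-pyridyl member's to 20.4 kcal/mol; the difference comes to 2.9 kcal/mol, and the lower value belongs to the 2-chlorophenyl member.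

For the reaction energy at ωB97M-V/def2-TZVP the calculation returns 18.8 kcal/mol for the 2-chlorophenyl member and 21.1 kcal/mol for the 3-pyridyl member: a difference of 2.3 kcal/mol, and the 2-chlorophenyl member lies lower.

The difference, the 3-pyridyl member's reaction energy less the 2-chlorophenyl member's, is itself a reaction energy: that of a formal exchange, the 3-pyridyl member's reaction run forwards and the 2-chlorophenyl member's run backwards.

The 2-chlorophenyl member's reaction energy shifts by +1.3 kcal/mol between B3LYP-D3(BJ)/def2-SVP and ωB97M-V/def2-TZVP; the 3-pyridyl member's shifts by +0.7 kcal/mol; the difference between the two changes by 0.6 kcal/mol, from +2.9 kcal/mol to +2.3 kcal/mol.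

In this class, where 46 pairs of 46 reactions are counted, by size, reaction energies shift by 0.7 kcal/mol in the median and differences change by 0.6 kcal/mol; eight in ten differences change by no more than 1.1 kcal/mol; of 29 pairs with a lower member at B3LYP-D3(BJ)/def2-SVP, that member is still the lower at ωB97M-V/def2-TZVP in 23, the other one in none, and the call is too close in 6; this pair was itself counted.

If a further pair from the class is to be judged, carry the difference at B3LYP-D3(BJ)/def2-SVP over unchanged; eight times out of ten the difference at ωB97M-V/def2-TZVP lies within 1.1 kcal/mol of that; of the 29 ranked pairs the ranking survives in 23; one reaction energy alone shifts by 0.7 kcal/mol in the median, more than the 0.6 kcal/mol of a difference but short of double; the 1.1 kcal/mol reflects how the differences scatter, not how accurate either level is.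

This pair's own difference changes by 0.6 kcal/mol between the two settings, within the rule's 1.1 kcal/mol; and the 2-chlorophenyl member keeps the lower reaction energy from B3LYP-D3(BJ)/def2-SVP to ωB97M-V/def2-TZVP.

How often such an estimate holds was counted on some computed cases of the class; for further cases it may hold less often.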